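`C[S@:8]([CH2:2][CH:4]=[CH2:3])=[N:7]S(=O)(=O)c1cccc(Cl)c1`

Sulfur S8 carries a methyl group, the allyl chain through its methylene end C2, and N7 by a double bond. N7 in turn bears an arenesulfonyl group whose ring has a chlorine on it. Along the allyl chain, C4 stands next to C2, and C3 is the alkene end. Counted from N7 through S8, C2 and C4 to C3, the chain holds five atoms. The step as drawn is `C[S@:8]([CH2:2][CH:4]=[CH2:3])=[N:7]S(=O)(=O)c1cccc(Cl)c1>>C[S:8][N:7](S(=O)(=O)c1cccc(Cl)c1)[CH2:3][CH:4]=[CH2:2]`.

The step drawn here, read from left to right, is a [2,3] rearrangement of an allyl sulfilimine to an N-allyl sulfenamide.

C3-N7 forms and C2-S8 breaks, so the two ends of that chain are joined. C3-C4 and N7-S8 drop to single bonds and C4-C2 rises to a double bond. S8 keeps its methyl group and stays attached to N7, which now also holds C3 and the sulfonyl group.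

The forecaster reasoned that the pull of the sulfonyl group on nitrogen and a weak C2-S8 bond would make the shift facile. The forecaster expected the change in C2-S8 to lead along the path, because that bond should be long and weak. It reasoned that a downhill shift should reach its transition state early, resembling the reactant more than the product. No intermediate should appear, so the path should run in one stage.

What follows is electronic energy at B3LYP-D3(BJ)/def2-SVP in the gas phase, with each barrier counted from the minimum at the reactant end of the path, wherever nothing else is named. The bond orders are of Wiberg's kind, in the IAO basis and the charges are IAO charges.

Where do C3-N7 and C2-S8 stand partway up? Once 26% of the stretch of the path in which the bonds change lies behind, the electronic energy at B3LYP-D3(BJ)/def2-SVP in the gas phase has come to 12.6 kcal/mol above the minimum at the reactant end of the path; C3-N7 measures 2.63 Å (bond order 0.11), C2-S8 measures 2.18 Å (0.60).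

Where does the transition state lie? The transition state comes at 45% of the stretch of the path in which the bonds change. The blind forecast that the transition state would be early holds: judged by how far the bond changes have come at the transition state, 38% on average (under 40% early, over 60% late), the transition state is early; the per cent of the stretch says where it lies on the way, which is another measure.

Does the path pass through one stage or more? The blind forecast that the path would run in one stage holds: the path has a single stage.

Do C2-S8 and C3-N7 change together or one after the other? C2-S8 reaches half of its change at 45% of the stretch of the path in which the bonds change, and C3-N7 reaches half of its change at 66% of that stretch. The blind forecast that C2-S8 would change before C3-N7 along the path holds: along the path C2-S8 changes before C3-N7.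

How high is the saddle point? The calculation gives a barrier of 25.5 kcal/mol at ωB97M-V/def2-TZVP//B3LYP-D3(BJ)/def2-SVP in the gas phase, in electronic energy, above the minimum at the reactant end of the path. The path itself has a barrier of 14.9 kcal/mol at B3LYP-D3(BJ)/def2-SVP in the gas phase, in electronic energy, above the minimum at the reactant end of the path. The blind forecast of 22.0 kcal/mol for the barrier in electronic energy above the minimum at the reactant end of the path at B3LYP-D3(BJ)/def2-SVP in the gas phase lies 7.1 kcal/mol over the calculated value.

What remains of C2-S8, and what has become of C3-N7, towards the close of the stretch? Once 97% of the stretch of the path in which the bonds change lies behind, the electronic energy at B3LYP-D3(BJ)/def2-SVP in the gas phase has come to 6.2 kcal/mol below the minimum at the reactant end of the path; C3-N7 measures 1.59 Å (bond order 0.88), C2-S8 measures 2.86 Å (0.04). At 97% of that stretch the path is not yet at its end: the energy there lies 17.8 kcal/mol above the minimum at the product end of the path. The step carries a reaction energy of -24.0 kcal/mol at B3LYP-D3(BJ)/def2-SVP in the gas phase, in electronic energy, between the minima at the two ends of the path. A basis as small as def2-SVP describes oxidised sulfur poorly. With the geometries unchanged, a better level, ωB97M-V/def2-TZVP, gives this step a reaction energy of -16.4 kcal/mol.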